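`[CH2:3]=[N+:1]=[N-:4].CC(C)[C:7]#[CH:8]`

How far does a methoxycarbonyl group on C3 shift the barrier of the cycloaddition between a diazo compound and an isopropyl-bearing alkyne, and what differs at the transition state?

The hydrogen member is drawn as `[CH2:3]=[N+:1]=[N-:4].CC(C)[C:7]#[CH:8]>>CC(C)[C:7]1=[CH:8][N:4]=[N:1][CH2:3]1`. C3 bears two hydrogens here, C7 bears the isopropyl group and C8 bears a hydrogen. In the methoxycarbonyl member the diazo compound is `COC(=O)[CH:3]=[N+:1]=[N-:4]`, with that group on C3 in place of one hydrogen. Two bonds form, C3-C7 and N4-C8, while C3-N1 drops to a single bond and C7-C8 drops to a double bond. The one change therefore sits directly on an atom that gains a bond.

The forecaster reasoned that the main interaction would join the filled orbital of the dipole with the empty orbital of the alkyne. It reasoned that the ester group would draw electron density out of C3 and lower that filled orbital. The forecaster expected a further cost from the ester standing next to the isopropyl group across the forming C3-C7 bond. The forecaster concluded that the hydrogen member would have the lower barrier, and it guessed a size for the gap.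

Unless something else is named, barriers are counted from the separated molecules and given in electronic energy, in the gas phase, at ωB97M-V/def2-TZVP//B3LYP-D3(BJ)/def2-SVP. The blind forecast that the hydrogen member would have the lower barrier holds: the barrier in electronic energy above the separated molecules at ωB97M-V/def2-TZVP//B3LYP-D3(BJ)/def2-SVP in the gas phase for the methoxycarbonyl member, 20.0 kcal/mol, is higher than that for the hydrogen member, 18.3 kcal/mol. On the size of the gap, the blind forecast of 3.0 kcal/mol for the gap by which the hydrogen member would lie below the other, both barriers taken in electronic energy above the separated molecules at ωB97M-V/def2-TZVP//B3LYP-D3(BJ)/def2-SVP in the gas phase, came out 1.3 kcal/mol too large, which counts as a hit. In the calculation, the barrier in electronic energy above the separated molecules at ωB97M-V/def2-TZVP//B3LYP-D3(BJ)/def2-SVP in the gas phase of the methoxycarbonyl member lies 1.7 kcal/mol above that of the hydrogen member. The barrier in electronic energy above the separated molecules at B3LYP-D3(BJ)/def2-SVP in the gas phase for the hydrogen member, 14.9 kcal/mol, and that for the methoxycarbonyl member, 15.4 kcal/mol, are about the same.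

Each transition state comes next, one forming bond at a time. In both members the reacting atoms form a ring of five atoms, and in the methoxycarbonyl member the carbonyl group on C3 is s-trans. Charges are IAO charges and bond orders are Wiberg bond orders in the IAO basis, at B3LYP-D3(BJ)/def2-SVP. The group stands on C3. The bond to ask about now is C3-C7. The two members are about the same in the share of its change in bond order that C3-C7 has made, the charge on C7 and the charge on C8, all at the transition state. Then comes N4-C8 at the other end of the dipole: the share of its change in bond order that N4-C8 has made at the transition state of the hydrogen member, 23%, is smaller than that at the transition state of the methoxycarbonyl member, 29%. Within the methoxycarbonyl member, C3-C7 and N4-C8 are about equally far along at the transition state of the methoxycarbonyl member. The transition state is early in both members. For the whole step, the reaction energy in electronic energy between the separate, relaxed molecules of the two sides at ωB97M-V/def2-TZVP//B3LYP-D3(BJ)/def2-SVP in the gas phase for the hydrogen member, -56.0 kcal/mol, is lower than that for the methoxycarbonyl member, -48.1 kcal/mol.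

The charges come next. On the atom that carries the group, the charge on C3 at the transition state of the methoxycarbonyl member, -0.18 e, is more positive than that at the transition state of the hydrogen member, -0.30 e. At the other end of the dipole, the charge on N4 at the transition state of the methoxycarbonyl member, -0.05 e, is more positive than that at the transition state of the hydrogen member, -0.09 e.

And which charge goes along with the barrier in this pair?

In this pair the lower barrier in electronic energy above the separated molecules at ωB97M-V/def2-TZVP//B3LYP-D3(BJ)/def2-SVP in the gas phase goes with the more negative charge on N4 at the transition state.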